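In `C[n:7]1[n:5][n:9][c:2](C2CC2)[n:3]1>>C[N-:7][N+:3]#[C:2]C1CC1.[N:5]#[N:9]` the bonds that have to break are C2-N9 and N7-N5, and no bond forms between atoms that were apart. As drawn, from left to right, this step is a loss of dinitrogen from a 2-substituted tetrazole to a nitrile imine. The reactant is a five-membered ring of four nitrogens and one carbon, running N7, N5, N9, C2, N3 and back to N7. A methyl group sits on N7 and a cyclopropyl group on C2. N5 and N9 are the neighbouring ring atoms that leave as dinitrogen, drawn with a triple bond between them. The other fragment is an open chain: the methyl group on N7, which bears a formal negative charge, N7 joined to N3, which bears a formal positive charge, and N3 joined to C2 by a triple bond. Barriers are told in electronic energy, at B3LYP-D3(BJ)/def2-SVP; the zero of every barrier is the reactant at its lowest located minimum; no structure was relaxed in a solvent model: each such model acts on the gas-phase geometries as they are. For this step the calculation gives a barrier of 44.8 kcal/mol in the gas phase and of 47.2 kcal/mol in a conductor-like polarizable continuum model of acetonitrile, and the shift is +2.4 kcal/mol. In the class as counted, 274 steps, the shift of the barrier has +3.0 kcal/mol as its median and +1.0 kcal/mol to +3.6 kcal/mol as the span of eight in ten; this step, itself counted, lies within that span. When a further step of the class is taken up, add 3.0 kcal/mol to its barrier in the gas phase to estimate the one in the conductor-like model of acetonitrile; the margin that goes with the estimate is 2.0 kcal/mol (so far does the span reach from its median); the margin takes up the spread of the shift: how near a continuum model comes to a real solvent is another matter; more than half of the median shift is margin here (2.0 kcal/mol of 3.0 kcal/mol): the direction carries to a further step, the size much less so. With this step's own numbers the rule reads 44.8 kcal/mol plus 3.0 kcal/mol, or 47.8 kcal/mol; the calculation in the conductor-like model of acetonitrile gives 47.2 kcal/mol, so that 0.6 kcal/mol lies between the two, inside the margin; with nothing added the gap would be 2.4 kcal/mol.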